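Which bonds have to be broken in `CC(C)(C)[C:3]1=[CH:8][C@:10]2(C(F)(F)F)[C:5](=O)[O:4][C@H:11]1[CH:2]=[CH:6]2>>O=[C:5]=[O:4].CC(C)(C)[c:3]1[cH:11][cH:2][cH:6][c:10](C(F)(F)F)[cH:8]1`? Two of them, C10-C5 and C11-O4, and nothing new is joined between atoms that stand apart in the reactant. You can check that yourself from the labels. Go to C5 in `CC(C)(C)[C:3]1=[CH:8][C@:10]2(C(F)(F)F)[C:5](=O)[O:4][C@H:11]1[CH:2]=[CH:6]2`: it is a carbonyl carbon, bonded to C10 on one side and to O4 on the other, and O4 is tied in turn to C11. Cut C10-C5 and C11-O4, and what comes away? C5 with O4 and its carbonyl oxygen, which is `O=[C:5]=[O:4]`. What is left? The six carbons C3, C8, C10, C6, C2 and C11, and they make up the ring of `CC(C)(C)[c:3]1[cH:11][cH:2][cH:6][c:10](C(F)(F)F)[cH:8]1`.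

The step drawn here, read from left to right, is a retro-Diels-Alder loss of carbon dioxide from the bicyclic adduct of a 2-pyrone and an alkyne.

Now take the reactant apart with your eye. C10 and C11 are the two bridgeheads of the bicycle, and you can trace three bridges between them: C8 and C3 in one, C6 and C2 in another, C5 and O4 in the third. Each bridge has two atoms, and any two bridges with the bridgeheads make a ring of six atoms.

What do the reacting atoms carry? C10 has no hydrogen: its fourth bond goes to the trifluoromethyl group. C11 bears one hydrogen. Right next to C11 lies C3, which bears the tert-butyl group and is drawn double to C8. C8 bears one hydrogen and is bonded to C10, so it stands between the two carbons with the substituents. C6 and C2 are drawn double to each other, and each of them bears one hydrogen. In the benzene ring of the product you find the same arrangement: the tert-butyl group on C3, the trifluoromethyl group on C10, and C8 between them.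

And the remaining bonds? O4-C5 rises to a double bond, as carbon dioxide demands. C10-C6, C10-C8, C2-C11 and C11-C3, drawn single in the reactant, gain double-bond character as ring bonds of the benzene. C8-C3 and C6-C2, drawn double in the reactant, end as ring bonds of that benzene.

At B3LYP-D3(BJ)/def2-SVP in the gas phase: electronic energies, counted from the minimum at the reactant end of the path; a bond's progress is the share made of its change in Wiberg bond order between the path's two ends. The step has a barrier of 15.3 kcal/mol and a reaction energy of -52.9 kcal/mol. The saddle point in numbers: C10-C5 1.79 Å (bond order 0.61) and C11-O4 1.92 Å (bond order 0.45). At the saddle point the two breaking bonds have come 40% of their way on the mean; its class, 372 steps computed alike, has a median of 39%, with eight of ten from 36% to 41%: this step lies at the upper edge of that span, within a point of its end. Up to a reaction energy of -53.4 kcal/mol, their median, these steps make up the more downhill half, with saddle points at a median of 39%; the other half at 39%: within a point of each other: in this class the two halves do not part; this step is of the less downhill half. Beside two other classes computed alike, from the most downhill on, each with its median reaction energy and the median of how far the bonds have come at its saddle points: this step's own class, 372 steps: -53.4 kcal/mol, 39%; 97 steps of the kind a [2,3]-sigmatropic rearrangement of an allylic sulfoxide or selenoxide (the Mislow-Evans type): -10.3 kcal/mol, 45%; 36 steps of the kind a [2+2] cycloreversion of a beta-lactam to an alkene and an isocyanate: +13.8 kcal/mol, 66%. Over the steps of this step's class the bond in C10-C5's place is the further along at the saddle point in 0 of every 100, the one in C11-O4's place in 83; in 17 the two are level or no call can be made; in this step C11-O4 is the further along. A next step of this step's class has 3 points to allow for around the class's median: eight of ten or more of its steps keep within that. At the more reliable ωB97M-V/def2-TZVP the median reaction energy for the [2,3]-sigmatropic rearrangement of an allylic sulfoxide or selenoxide would be about -1 kcal/mol in place of -10.3 kcal/mol. In solution an allylic sulfoxide is as a rule more stable than its sulfenate, so that rearrangement usually runs slightly uphill.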